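At the reacting atoms of `CS[C:3](=[S:6])[O:7][CH2:9][CH2:5]N(C)C(C)=O>>CS[C:3]([SH:6])=[O:7].CC(=O)N(C)[CH:5]=[CH2:9]`, C5 is a methylene carbon that bears H5 and an amide nitrogen, itself carrying a methyl group and an acetyl group, and its neighbour C9 is a methylene carbon bonded to O7. As drawn, from left to right, this step is a Chugaev elimination.

The reactant `CS[C:3](=[S:6])[O:7][CH2:9][CH2:5]N(C)C(C)=O` is one molecule, in which C9 and C5 form a two-carbon link between O7 and the amide nitrogen. O7 is the ester oxygen of a dithiocarbonate, whose central carbon C3 also bears the thione sulfur S6 and a methylthio group. Two molecules stand on the product side. In `CS[C:3](=[O:7])[SH:6]`, C3 carries the methylthio group, the carbonyl oxygen O7 and the thiol sulfur S6, with the former H5 on S6. The other product, `[CH2:9]=[CH:5]N(C)C(C)=O`, is an amide whose nitrogen bears the methyl group, the acetyl group and a vinyl group made of C5 and C9. H5-S6 is the new bond, while H5-C5 and C9-O7 are gone: H5 passes from C5 to S6, and O7 leaves C9. C5-C9 rises to a double bond, O7-C3 rises to a double bond, and C3-S6 drops to a single bond. In the transition state, H5, C5, C9, O7, C3 and S6 form a ring of six atoms.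

The comparison is of electronic energies in the gas phase; reaction energies are differences between the separate, relaxed molecules of the two sides; the two levels differ in how the energy is computed, not in the structures: the geometries are those of B3LYP-D3(BJ)/def2-SVP. For this step the calculation gives a reaction energy of 10.3 kcal/mol at B3LYP-D3(BJ)/def2-SVP and of 8.3 kcal/mol at ωB97M-V/def2-TZVP; that is a shift of -2.0 kcal/mol. For this class (148 counted steps), the shift has a median of -2.2 kcal/mol, eight of ten from -3.2 kcal/mol to -0.7 kcal/mol; this step is among those counted and lies inside that span. As to a further step of the class, take 2.2 kcal/mol off its reaction energy at B3LYP-D3(BJ)/def2-SVP to estimate the one at ωB97M-V/def2-TZVP, allowing 1.5 kcal/mol, as far as that span reaches from the median; that margin is on the change of level alone. On this step: 10.3 kcal/mol less 2.2 kcal/mol gives 8.1 kcal/mol; the value computed at ωB97M-V/def2-TZVP is 8.3 kcal/mol, 0.2 kcal/mol away, inside the margin.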